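Both paths start from the same molecule, `C[C@@:5]1(c2ccc([N+](=O)[O-])cc2)[CH2:4][C:8](=O)[O:9]1`, and they differ in how its ring comes apart. As drawn, the ring holds four atoms, one of them an oxygen. Reading the labels round the ring: C5 is the quaternary carbon carrying a methyl group and the para-nitrophenyl group, C4 is the methylene carbon, C8 is the carbonyl carbon, and O9 is the ring oxygen, bonded to both C8 and C5. This ring can come apart in two ways, and each way breaks two bonds that face each other.

The loss of a ketene path, `C[C@@:5]1(c2ccc([N+](=O)[O-])cc2)[CH2:4][C:8](=O)[O:9]1>>C[C:5](c1ccc([N+](=O)[O-])cc1)=[O:9].O=[C:8]=[CH2:4]`, breaks C4-C5 and O9-C8. C4-C8 rises to a double bond, and C5-O9 rises to a double bond. The pieces that leave are the ketone `CC(=O)c1ccc([N+](=O)[O-])cc1` and ketene itself, `C=C=O`.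

The loss of carbon dioxide path, `C[C@:5]1(c2ccc([N+](=O)[O-])cc2)[CH2:4][C:8](=O)[O:9]1>>C[C:5](c1ccc([N+](=O)[O-])cc1)=[CH2:4].O=[C:8]=[O:9]`, breaks C4-C8 and C5-O9, the two bonds that the ketene path keeps. Here C4-C5 rises to a double bond, and O9-C8 rises to a double bond. The pieces that leave are the alkene `C=C(C)c1ccc([N+](=O)[O-])cc1` and carbon dioxide, `O=C=O`. The starting rings drawn for the two paths are mirror images, but either enantiomer can take either path.

A chemist looking at this drawing has three questions. How far has each pair of bonds stretched at its transition state? Do the two bonds of a pair keep pace with each other? How high is each barrier?

To say how far a bond has changed, one measure serves throughout: by bond order is meant the Wiberg bond order in the IAO basis, at B3LYP-D3(BJ)/def2-SVP. Take the ketene path to its saddle point. The optimised structure has C4-C5 at 2.42 Å and O9-C8 at 1.63 Å at the transition state of the loss of a ketene path, and on average the two breaking bonds stand at 57% of their change in bond order.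

Now the other path. Its saddle point has C4-C8 at 1.74 Å and C5-O9 at 2.21 Å at the transition state of the loss of carbon dioxide path, and on average the two breaking bonds stand at 58% of their change in bond order.

With both structures in hand, the energies come next, and the level is ωB97M-V/def2-TZVP//B3LYP-D3(BJ)/def2-SVP in the gas phase and the energies are given in electronic energy, unless something else is named; a barrier is counted from the reactant at its lowest located minimum. For the two barriers, going from the loss of a ketene path to the loss of carbon dioxide path lowers the barrier in electronic energy above the reactant at its lowest located minimum at ωB97M-V/def2-TZVP//B3LYP-D3(BJ)/def2-SVP in the gas phase by 15.5 kcal/mol, from 54.9 kcal/mol to 39.4 kcal/mol. On these numbers, the loss of carbon dioxide path is favoured over the loss of a ketene path, of the paths computed.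

What tells the two transition states apart? Start with the overall bond change each has made: the mean share of their change in bond order that the two breaking bonds have made at the transition state of the loss of a ketene path, 57%, and that at the transition state of the loss of carbon dioxide path, 58%, are about the same. Do the paired bonds keep pace? In the calculation, the synchronicity at the transition state of the loss of a ketene path, 0.76, is larger than that at the transition state of the loss of carbon dioxide path, 0.60. Which bond of each pair has moved on? Take the pair C4-C5 and O9-C8: at the transition state of the loss of a ketene path, O9-C8 is less advanced than C4-C5. Then the pair C4-C8 and C5-O9: at the transition state of the loss of carbon dioxide path, C4-C8 is less advanced than C5-O9. As for where each saddle point sits along its own path, the transition state is central in both paths.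

There remain the products. What do the ketone with ketene, and the alkene with carbon dioxide, come to against the starting ring? Here the reaction energy in electronic energy between the separate, relaxed molecules of the two sides at ωB97M-V/def2-TZVP//B3LYP-D3(BJ)/def2-SVP in the gas phase on the loss of carbon dioxide path, -7.8 kcal/mol, is lower than that on the loss of a ketene path, 27.4 kcal/mol.

Lastly, the same two barriers at the level used for the geometries: the barrier in electronic energy above the reactant at its lowest located minimum at B3LYP-D3(BJ)/def2-SVP in the gas phase on the loss of carbon dioxide path, 33.7 kcal/mol, is lower than that on the loss of a ketene path, 48.0 kcal/mol.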